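The chloro member: `O=c1o[cH:5][cH:6][cH:2][c:7]1Cl.c1coc([C:1]#[CH:8])n1>>O=C1O[C@H:5]2[CH:6]=[CH:2][C@:7]1(Cl)[C:1](c1ncco1)=[CH:8]2`

The trifluoromethyl member: `O=c1o[cH:5][cH:6][cH:2][c:7]1C(F)(F)F.c1coc([C:1]#[CH:8])n1>>O=C1O[C@@H:5]2[CH:6]=[CH:2][C@@:7]1(C(F)(F)F)[C:1](c1ncco1)=[CH:8]2`

The two reactions shown share their class: either one, taken from left to right as drawn, is a Diels-Alder reaction of a 2-pyrone with an alkyne.

Same in the chloro member and the trifluoromethyl member: the alkyne on the left-hand side, whose C1 end carries a five-membered ring with one oxygen and one nitrogen and whose C8 end carries a hydrogen. Beside it stands the pyrone, whose ring runs from the carbonyl carbon through the ring oxygen to C5, C6, C2 and C7 and back to the carbonyl carbon. Each left-hand side is these two separate molecules; each right-hand side is one molecule.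

Two bonds form, C7-C1 and C5-C8, and no pair of bonded atoms comes apart. C1-C8 is a triple bond on the left-hand side and a double bond on the right-hand side. C7-C2 and C6-C5 are double bonds on the left-hand side and single bonds on the right-hand side, while C2-C6 is single on the left-hand side and double on the right-hand side. The right-hand side is bicyclic: C5 and C7 are the bridgeheads, linked by three bridges, namely C6 and C2, C8 and C1, and the ring oxygen and carbonyl carbon.

The one group changed stands on C7: a chlorine atom in the chloro member, a trifluoromethyl group bound through its carbon in the trifluoromethyl member. On both sides it sits directly on C7, an atom that gains a new bond, and next to C1 on the right-hand side and C2 on both sides. C5 and C8 lie further off.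

The same structures, those optimised in the gas phase, are used in both media; the reaction energies compared are electronic ones, from the single level B3LYP-D3(BJ)/def2-SVP; two reaction energies within 1.0 kcal/mol of each other are too close to call; otherwise the more negative one is named as the lower; one definition serves both members: right-hand side less left-hand side, taken between the separate, relaxed molecules of the two sides.

The reaction energies in the gas phase are -35.9 kcal/mol (the chloro member) and -37.4 kcal/mol (the trifluoromethyl member); the two differ by 1.5 kcal/mol, with the trifluoromethyl member the lower.

Taken in a conductor-like polarizable continuum model of toluene, the reaction energy is -34.8 kcal/mol in the chloro member's case and -35.7 kcal/mol in the trifluoromethyl member's; neither is named as the lower, since 0.9 kcal/mol is too close to call.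

On paper, the trifluoromethyl member's reaction forwards and the chloro member's backwards add up to an exchange, whose energy is the trifluoromethyl member's reaction energy less the chloro member's.

Between the gas phase and the conductor-like model of toluene the shifts in reaction energy are +1.1 kcal/mol for the chloro member, +1.7 kcal/mol for the trifluoromethyl member: the difference goes from -1.5 kcal/mol to -0.9 kcal/mol, a change of 0.6 kcal/mol.

For this class the count runs over 533 pairs, which draw on 315 reactions: a pair's difference changes by a median of 0.3 kcal/mol, against 1.1 kcal/mol for a reaction energy alone, both as sizes; in eight pairs out of ten the change is 0.5 kcal/mol or less; a lower member can be named in the gas phase in 414 pairs: in the conductor-like model of toluene the same member is lower in 395, the other in none, and the call is too close in 19; this pair is part of that count.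

In the case of one more pair from this class, carry the difference in the gas phase over unchanged; eight times out of ten the difference in the conductor-like model of toluene lies within 0.5 kcal/mol of that; the lower member stays the lower in 395 of 414 pairs that can be ranked; one reaction energy alone shifts by 1.1 kcal/mol in the median, at least double the 0.3 kcal/mol of a difference; what is measured is the change of medium, not the error of the continuum model.

For this pair the rule is off by 0.6 kcal/mol, a miss outside the 0.5 kcal/mol that covers eight pairs in ten; and a ranking is possible in the gas phase (the trifluoromethyl member lower) but not in the conductor-like model of toluene.

How often such an estimate holds was counted on some computed cases of the class; for further cases it may hold less often.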